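How far along the path from reactants to product does the saddle point of this step lie, and does the step stand with others of its kind?

Let us take it slowly and start at the reactant end of the path, before any bond has started to change. Two separate molecules lie there, and the whole step is drawn as `C[C:5]#[N+:4][O-:7].CC1(C)CC(C)(C)[C:9]1=[S:2]>>CC1(C)CC(C)(C)[C:9]12[O:7][N:4]=[C:5](C)[S:2]2`. The molecule on the left is the nitrile oxide `C[C:5]#[N+:4][O-:7]`. Its reacting part is a chain of three atoms, C5, N4 and O7. C5 carries a methyl group and is joined to N4 by a triple bond, N4 bears a formal positive charge, and O7 bears a formal negative charge. The molecule on the right is the thiocarbonyl compound `CC1(C)CC(C)(C)[C:9]1=[S:2]`. Its C9 is joined to S2 by a double bond, and C9 is a member of a four-membered ring of carbon atoms. Both ring neighbours of C9 are quaternary carbons, each bearing two methyl groups, and the remaining ring member, across from C9, is a methylene group. The step drawn here, read from left to right, is a 1,3-dipolar cycloaddition of a nitrile oxide to a thiocarbonyl group.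

Now read the product, `CC1(C)CC(C)(C)[C:9]12[O:7][N:4]=[C:5](C)[S:2]2`, atom by atom. Two new bonds are drawn in it. C5-S2 forms at one end of the chain, and O7-C9 forms at the other end. S2-C9 drops to a single bond. C5-N4 is drawn triple in the nitrile oxide and double in the product, and C5 keeps its methyl group. The formal charges on N4 and O7 are gone, and the product is drawn as a neutral molecule with no charges at all. No bond is drawn as broken outright. C9 now bears both O7 and S2 and stays in its four-membered ring, so it is a spiro centre shared by that ring and the new ring through C9, O7, N4, C5 and S2. The four methyl groups remain on the two carbons next to C9, exactly as in the thiocarbonyl compound. At the saddle point the reacting atoms, C5, N4, O7, C9 and S2, form a ring of five atoms.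

Counted from the complex of the two partners, the energies are electronic, at B3LYP-D3(BJ)/def2-SVP in the gas phase; how far a bond has come is measured by the share made of its change in Wiberg bond order from end to end of the path. This step's barrier is 11.9 kcal/mol and its reaction energy -29.7 kcal/mol. At the saddle point C5-S2 measures 2.39 Å (bond order 0.30) and O7-C9 measures 2.41 Å (bond order 0.22). On the mean the two forming bonds have come 26% of their way at the saddle point; the 72 steps of its class computed alike show a median of 23%, eight of ten between 18% and 25%: this step lies at the upper edge of that span, within a point of its end. These steps split at their median reaction energy, -35.0 kcal/mol: the more downhill half has its saddle points at a median of 20%, the other half at 24%: in this class the bonds have come less far at the saddle points of the more downhill steps; this step is of the less downhill half. Three classes, computed alike and ordered by their median reaction energies, each with that median and, behind it, the median of how far the bonds have come at its saddle points: this step's class, 72 steps: -35.0 kcal/mol, 23%; a retro-Diels-Alder loss of carbon dioxide from the bicyclic adduct of a 2-pyrone and an alkene, 246 steps: -9.5 kcal/mol, 54%; a Chugaev elimination, 110 steps: +5.0 kcal/mol, 46%. Within 5 points of the median of this step's class: there lie eight of ten or more of its steps, and so much a next step of the class has to allow for; less far the more downhill that next step is. B3LYP-D3(BJ)/def2-SVP puts this step's reaction energy too high: on the same geometries ωB97M-V/def2-TZVP gives -39.0 kcal/mol. At ωB97M-V/def2-TZVP the median reaction energy for this step's class would be about -45 kcal/mol in place of -35.0 kcal/mol.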